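`CC(C)Cc1n(C(C)C)c(=O)c(-c2ccccc2)c(OC[CH:1]=[CH2:9])[c:7]1`

How close do C7 and C1 stand at the transition state of this ring closure, and what does the step cost us? Let us put the structures on the board: `CC(C)Cc1n(C(C)C)c(=O)c(-c2ccccc2)c(OC[CH:1]=[CH2:9])[c:7]1>>CC(C)Cc1n(C(C)C)c(=O)c(-c2ccccc2)c2[c:7]1[C@@H:1]([CH2:9])CO2`. The change drawn is a closure of a five-membered ring by an aryl radical on an allyl group.

We begin with the drawn atoms. C7 is a ring carbon with the unpaired electron and bears no substituent. One of its ring neighbours carries the isobutyl group. The other carries the oxygen of the allyl ether, and from that oxygen a methylene carbon leads to C1, which is double-bonded to the terminal carbon C9. The same ring also holds a nitrogen with an isopropyl group, a carbonyl carbon and a carbon with a phenyl group.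

What has to change? C1-C7 forms, and the new ring runs through C7, C1, the methylene carbon, the oxygen and the ring carbon bearing that oxygen. C9-C1 falls to a single bond, and the product shows the unpaired electron on C9.

Now we can ask about the geometry. How far apart are C1 and C7 in the transition structure, and what has happened there to the double bond? The reactant has C9-C1 measuring 1.32 Å at the path's start. The optimised transition state has C1-C7 at 2.36 Å at the transition state and a C9-C1 distance of 1.34 Å in the transition state. Beside these we set a C1-C7 distance of 1.52 Å at the path's end and a C9-C1 distance of 1.49 Å at the product end of the path.

We turn to the energy. Here barriers start from the starting minimum, in gas-phase free energy (1 atm, 298 K, low modes treated after Grimme). A neural network potential named OrbMol v2 supplied both geometries and energies. How high is the climb to this transition state? The computation shows a barrier that comes to 3.6 kcal/mol. And where does the step finish? It closes with a reaction energy of -36.0 kcal/mol between the minima at either end. The path was followed from one starting conformer. The potential approximates ωB97M-V with def2-TZVPD.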